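`C1CC1C1CC[C:8](=[O+:5][O-:1])CC1`

Notes to self: one ring closure, one set of structures, three levels.

Start with the drawing. The reactant has a six-membered carbon ring. C8 belongs to that ring, has two ring methylene groups as neighbours and carries no hydrogen. Its remaining substituent is a chain of two oxygens: O5, formally positive and double-bonded to C8, then O1, formally negative, at the end. A cyclopropyl group stands on the ring carbon opposite C8.

The step: `C1CC1C1CC[C:8](=[O+:5][O-:1])CC1>>C1CC1C1CC[C:8]2(CC1)[O:1][O:5]2`.

The step drawn here, read from left to right, is a closure of a carbonyl oxide to a dioxirane.

Reading across the arrow, C8-O1 forms. C8-O5 drops to a single bond. The product has a three-membered ring of one carbon and two oxygens, and it carries no formal charges. The cyclopropyl group is drawn alike on both sides.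

The saddle point and the minima on both sides were optimised at B3LYP-D3(BJ)/def2-SVP, and the other levels here are single points on those structures. So my questions are: how high is the barrier at each level, what is the reaction energy at each, and how far does each barrier sit from the value at the geometry's own level?

The level is B3LYP-D3(BJ)/def2-SVP in the gas phase, the energies are given in electronic energy and a barrier is counted from the reactant at its lowest located minimum, unless something else is named. For this closure, the calculation finds a barrier of 22.1 kcal/mol at B3LYP-D3(BJ)/def2-SVP in the gas phase, in electronic energy, above the reactant at its lowest located minimum. Next in line comes a barrier of 22.1 kcal/mol at M06-2X/6-311+G(d,p)//B3LYP-D3(BJ)/def2-SVP in the gas phase, in electronic energy, above the reactant at its lowest located minimum. The remaining single point gives a barrier of 22.9 kcal/mol at ωB97X-D/def2-SVP//B3LYP-D3(BJ)/def2-SVP in the gas phase, in electronic energy, above the reactant at its lowest located minimum.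

Now the product end of the path. The closed ring comes out with a -21.0 kcal/mol reaction energy at B3LYP-D3(BJ)/def2-SVP in the gas phase, in electronic energy, between the reactant and the product, each at its lowest located minimum. Then comes a -26.2 kcal/mol reaction energy at M06-2X/6-311+G(d,p)//B3LYP-D3(BJ)/def2-SVP in the gas phase, in electronic energy, between the reactant and the product, each at its lowest located minimum. The third entry for this step is a -25.1 kcal/mol reaction energy at ωB97X-D/def2-SVP//B3LYP-D3(BJ)/def2-SVP in the gas phase, in electronic energy, between the reactant and the product, each at its lowest located minimum.

Back to the barriers, for the shifts, taking the levels in the same order. From B3LYP-D3(BJ)/def2-SVP to M06-2X/6-311+G(d,p)//B3LYP-D3(BJ)/def2-SVP the barrier, counted from the reactant at its lowest located minimum, moves by 0.0 kcal/mol: the two values count as about the same; both barriers are in electronic energy in the gas phase. For the other single point, with B3LYP-D3(BJ)/def2-SVP as the reference, ωB97X-D/def2-SVP//B3LYP-D3(BJ)/def2-SVP moves the barrier, counted from the reactant at its lowest located minimum, by no more than 0.8 kcal/mol, in electronic energy in the gas phase: the two values count as about the same.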